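Notes to self on a pair of fragmentations. Reading the drawn structures: the amino member is `[H]/N=[C:2](/C)[C:9](N)=[C:5](N)[NH2:8]`, the methyl member is `[H]/N=[C:2](/C)[C:9](C)=[C:5](N)[NH2:8]`. In both, C2 is the imine carbon and carries a methyl group and the imine nitrogen. C9 sits between C2 and C5, and C5 carries two amino groups, one of which is N8. The single thing that varies is the group on C9: an amino group in one member, a methyl group in the other. C9 is itself a reacting atom, one that gives up a bond.

What has to change, from reactant to products: C2-N8 forms, C9-C2 breaks, C5-N8 breaks. The reacting atoms C2, C9, C5 and N8 make a ring of four atoms at the saddle point. The products are the amidine `[H]/N=C(/C)N` in both cases, plus `NC#CN` for the amino member or `CC#CN` for the methyl member.

A forecast from the structures alone went like this. The forecaster reasoned that C9 would take on negative character at the saddle point and that C5 would take on positive character. The forecaster mistakenly thought the amino group on C9 would conjugate through C2 into the imine nitrogen and would thereby stabilise that reactant, though that group is cross-conjugated with the imine and can donate its lone pair only towards C5. It reasoned that this supposed stabilisation would be largely given up as the bond carrying it breaks, and that a donating nitrogen on C9 would oppose negative character there. The methyl group was expected to do neither. The forecaster concluded that the amino member should have the greater climb, with a gap between the two.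

Conventions before any energy: what follows is electronic energy at B3LYP-D3/TZVP in the gas phase wherever nothing else is named, with each barrier counted from the reactant as the data set optimised it on its own. The energies are the RGD1 data set's own, at B3LYP-D3/TZVP; the set assigned each saddle point to its reaction with a trained classifier and reports no path followed from any of them at a DFT level; bond orders and charges are ours, at B3LYP-D3(BJ)/def2-SVP on the data set's geometries.

On which member sits where: the blind forecast that the methyl member would have the lower barrier does not hold: the barrier in electronic energy at B3LYP-D3/TZVP in the gas phase (above the reactant as the data set optimised it on its own) for the methyl member, 83.7 kcal/mol, is higher than that for the amino member, 81.3 kcal/mol. The calculation gives the difference directly: the barrier in electronic energy at B3LYP-D3/TZVP in the gas phase (above the reactant as the data set optimised it on its own) of the amino member lies 2.4 kcal/mol below that of the methyl member. On the size of the gap: the blind forecast of 3.0 kcal/mol for the gap by which the methyl member would lie below the other, both barriers taken in electronic energy at B3LYP-D3/TZVP in the gas phase (above the reactant as the data set optimised it on its own), came out 5.4 kcal/mol too large.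

Now the two saddle points, side by side. For definitions, by bond order is meant the Wiberg bond order in the IAO basis, by charge the IAO charge, at B3LYP-D3(BJ)/def2-SVP on the data set's geometries. The varied group stands on C9. The bond to ask about next is C9-C2. For the amino member the calculation finds that at the transition state of the amino member, C2-N8 is further along than C9-C2, and C5-N8 is further along than C9-C2 at the transition state of the amino member. For the two bonds to N8, at the transition state of the amino member, C5-N8 and C2-N8 are about equally far along. For the methyl member the calculation finds that C2-N8 is further along than C9-C2 at the transition state of the methyl member, and at the transition state of the methyl member, C5-N8 is further along than C9-C2. Again for the bonds to N8, at the transition state of the methyl member, C5-N8 and C2-N8 are about equally far along. On position, the transition state is central in both members. According to the calculation, the two members are about the same in the C2-N8 distance, the C9-C2 distance, the C5-N8 distance, the charge on C2 and the charge on N8, all at the transition state.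

What differs is on the two carbons of the alkyne product. On the carbon bearing the varied group, the calculation has it that the charge on C9 at the transition state of the methyl member, -0.02 e, is more negative than that at the transition state of the amino member, 0.09 e. For the products side, the calculation gives that the reaction energy in electronic energy at B3LYP-D3/TZVP in the gas phase (between the molecules of the two sides, each as the data set optimised it on its own) for the methyl member, 33.6 kcal/mol, is lower than that for the amino member, 40.5 kcal/mol. For its neighbour C5, the charge on C5 at the transition state of the methyl member, 0.13 e, is more positive than that at the transition state of the amino member, 0.03 e.

Which charge on C5 goes with the lower barrier?

In this pair the lower barrier in electronic energy at B3LYP-D3/TZVP in the gas phase goes with the less positive charge on C5 at the transition state.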